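Begin at the reactant end of the path, before any bond has started to change. What do you have in front of you? You are looking at this step, with the reacting carbons labelled: `Oc1ccc(/[CH:9]=[CH:5]/[CH:3]=[CH:8]\[CH:1]=[CH2:2])cc1>>Oc1ccc([C@H:9]2[CH2:2][CH:1]=[CH:8][CH:3]=[CH:5]2)cc1`. The step drawn here, read from left to right, is a 6 pi electrocyclic ring closure.

Read the left side with me. The reactant is an open chain of six carbons with three double bonds, and these alternate with single bonds. Walk along it from the aromatic end: C9 is double-bonded to C5, C5 is singly bonded to C3, C3 is double-bonded to C8, C8 is singly bonded to C1, and C1 is double-bonded to C2. What sits on these atoms? C9 bears one hydrogen and a benzene ring, and that ring carries a hydroxyl group at the position opposite the chain. C2 is a methylene end with two hydrogens. C5, C3, C8 and C1 each carry one hydrogen and nothing else. As drawn, the double bond between C3 and C8 is cis, with C5 and C1 on the same side. The double bond between C9 and C5 is trans, with the benzene ring and C3 on opposite sides.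

Now the right side. What has happened to the chain? Its two ends have met. The product is a six-membered carbon ring with two double bonds in it. Go round it and you meet C9, C2, C1, C8, C3, C5 and then C9 again.

Which bonds change between the two drawings? One new bond forms, C2-C9, and it closes the ring. No bond breaks. The five bonds of the old chain each change their order. C2-C1 drops to a single bond. C5-C9 drops to a single bond. C8-C3 drops to a single bond. C1-C8 rises to a double bond, and C3-C5 rises to a double bond.

And the groups? The benzene ring with its hydroxyl group stays on C9, which now holds four different neighbours: its hydrogen, the benzene ring, C2 and C5. C2 keeps its two hydrogens and stands in the ring between C9 and C1. So the new bond joins a carbon bearing the benzene ring to a carbon bearing two hydrogens.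

At B3LYP-D3(BJ)/def2-SVP in the gas phase: electronic energies, counted from the minimum at the reactant end of the path; a bond's progress is the share made of its change in Wiberg bond order between the path's two ends. The barrier comes to 18.9 kcal/mol, the reaction energy to -18.7 kcal/mol. The saddle point has C2-C9 at 2.28 Å (bond order 0.40). At the saddle point the forming bond has come 39% of its way; its class, 174 steps computed alike, has a median of 40%, with eight of ten from 37% to 41%: this step lies inside that span. Up to a reaction energy of -22.7 kcal/mol, their median, these steps make up the more downhill half, with saddle points at a median of 41%; the other half at 39%: 2 points apart, the more downhill half the further along, but step by step the tie is weak (a correlation of -0.45 between reaction energy and progress; short of -0.50): in this class the two halves do not part clearly; this step is of the less downhill half. Beside two other classes computed alike, from the most downhill on, each with its median reaction energy and the median of how far the bonds have come at its saddle points: a 1,3-dipolar cycloaddition of a nitrile sulfide to an alkene, 410 steps: -33.6 kcal/mol, 27%; this step's class, 174 steps: -22.7 kcal/mol, 40%; a loss of dihydrogen from a five-membered ring (a 1,4-elimination across the ring), 128 steps: +10.1 kcal/mol, 47%. A next step of this step's class has 3 points to allow for around the class's median: eight of ten or more of its steps keep within that. At the more reliable ωB97M-V/def2-TZVP the median reaction energy for the 1,3-dipolar cycloaddition of a nitrile sulfide to an alkene would be about -44 kcal/mol in place of -33.6 kcal/mol.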